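`COC(=O)[N-:8]/[N+:9](C)=[N:7]/C.C/[CH:3]=[CH:5]\C>>COC(=O)[N:8]1[N:9](C)[N:7](C)[C@H:3](C)[C@@H:5]1C`

`C/[N:7]=[N+:9](\C)[N-:8]C.C/[CH:3]=[CH:5]\C>>C[N:7]1[N:9](C)[N:8](C)[C@@H:5](C)[C@H:3]1C`

Taken from left to right as drawn, the one reaction is a 1,3-dipolar cycloaddition of an azimine to an alkene and so is the other.

The single change between the two structures is the group on N8: a methoxycarbonyl group in the methoxycarbonyl member, a methyl group in the methyl member. On the left-hand side of each reaction stand two molecules. One is an azimine, a chain of the three nitrogen atoms N7, N9 and N8, with a double bond between N7 and N9, a formal positive charge on the central N9 and a formal negative charge on the terminal N8. The other is an alkene with a double bond between C3 and C5, each of these carbons carrying a methyl group. On the right-hand side of each reaction stands one molecule, a ring of five atoms: N7, N9, N8, C5 and C3. Two bonds of this ring are absent from the left-hand side, N7-C3 and N8-C5. N7-N9 drops to a single bond, C3-C5 drops to a single bond, and the formal charges on N9 and N8 are gone. The varied group sits directly on N8, an atom whose bonds change: on the left on the terminal nitrogen of the chain, on the right on a ring nitrogen bonded to N9 and C5. The atom attached to N8 is the carbonyl carbon in the methoxycarbonyl member and the methyl carbon in the methyl member.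

What is compared throughout is the electronic reaction energy in the gas phase; at neither level is a structure relaxed again: reactants and products stand as optimised at B3LYP-D3(BJ)/def2-SVP; lower means more negative or less positive, and a lower member is named only where the two differ by more than 1.0 kcal/mol; a reaction energy is, for both members, the difference between the separate, relaxed molecules of the two sides, left-hand side subtracted from right-hand side. The methoxycarbonyl member has a reaction energy of -42.8 kcal/mol at M06-2X/def2-TZVP, the methyl member one of -33.0 kcal/mol, so that the methoxycarbonyl member lies 9.8 kcal/mol lower. At ωB97M-V/def2-TZVP the reaction energy of the methoxycarbonyl member is -44.1 kcal/mol and that of the methyl member -34.8 kcal/mol, so that the methoxycarbonyl member lies 9.3 kcal/mol lower. The difference, the methyl member's reaction energy less the methoxycarbonyl member's, is what a formal exchange would cost or give: the methyl member's reaction forwards together with the methoxycarbonyl member's backwards. Putting ωB97M-V/def2-TZVP in place of M06-2X/def2-TZVP shifts the methoxycarbonyl member's reaction energy by -1.3 kcal/mol and the methyl member's by -1.8 kcal/mol; the difference was +9.8 kcal/mol and becomes +9.3 kcal/mol: a change of 0.5 kcal/mol. The count for this class covers 289 pairs built from 214 reactions: this change of level shifts a reaction energy by 2.0 kcal/mol and the difference within a pair by 0.4 kcal/mol, median sizes; in eight pairs out of ten the difference changes by at most 0.7 kcal/mol; for the 215 pairs that can be ranked at M06-2X/def2-TZVP, the ranking at ωB97M-V/def2-TZVP is the same in 208, reversed in none and too close to call in 7; this pair is part of that count. On a further pair from this class, take the difference as it stands at M06-2X/def2-TZVP and use that value at ωB97M-V/def2-TZVP: eight pairs out of ten stay within 0.7 kcal/mol; of the 215 ranked pairs the ranking survives in 208; single reaction energies are shifted at least twice as much, 2.0 kcal/mol against 0.4 kcal/mol in the median; the counts compare one setting with the other and give no verdict on either level. This pair's own difference changes by 0.5 kcal/mol between the two settings, within the rule's 0.7 kcal/mol; the methoxycarbonyl member stays the lower member, at M06-2X/def2-TZVP and at ωB97M-V/def2-TZVP.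

How often such an estimate holds was counted on some computed cases of the class; for further cases it may hold less often.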